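What are the molecules and the bonds of the step `N#CC[CH:1]=[CH2:10].C1CCC([C:7](=[O:4])[O:8][OH:9])C1>>N#CC[C@@H:1]1[CH2:10][O:9]1.C1CCC([C:7]([OH:4])=[O:8])C1`, and what does the calculation say of it?

The step drawn here, read from left to right, is an epoxidation of an alkene by a peracid (the Prilezhaev reaction).

The bonds to be made are C10-O9, C1-O9 and H9-O4; the bonds to be broken are O9-H9 and O9-O8. In the same step, C10-C1 drops to a single bond, O8-C7 rises to a double bond and C7-O4 drops to a single bond. Two molecules stand on the left. The alkene `[CH2:10]=[CH:1]CC#N` is an open chain with a cyano group at one end. Its double bond joins C10, which carries two hydrogens, to C1, which carries one hydrogen and a methylene group bearing the cyano group. The peracid `[O:4]=[C:7]([O:8][OH:9])C1CCCC1` holds a five-membered carbon ring. C7 carries that ring, a double bond to O4 and a single bond to O8, and O8 is linked to O9, which bears H9. Two molecules stand on the right as well. The epoxide `N#CC[C@@H:1]1[CH2:10][O:9]1` is a three-membered ring of two carbons and one oxygen. O9 bridges C1 and C10 there, and C1 is drawn as a stereocentre with its hydrogen and the methylene group bearing the cyano group. The carboxylic acid `[O:8]=[C:7]([OH:4])C1CCCC1` carries the former H9 on O4.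

Electronic energies in the gas phase are used throughout; only the level of the energy changes: the geometries are those of B3LYP-D3(BJ)/def2-SVP; reaction energies are differences between the separate, relaxed molecules of the two sides. For this step the calculation gives a reaction energy of -52.0 kcal/mol at M06-2X/def2-TZVP and of -48.5 kcal/mol at ωB97M-V/def2-TZVP; that is a shift of +3.5 kcal/mol. In this class, with 503 steps counted, the same change of level shifts the reaction energy by +3.1 kcal/mol in the median, by +2.5 kcal/mol to +3.8 kcal/mol in eight of ten; this step, one of those counted, lies inside that span. As to a further step of the class, the reaction energy at ωB97M-V/def2-TZVP is estimated as the one at M06-2X/def2-TZVP plus 3.1 kcal/mol, usually to within 0.7 kcal/mol, that span's farthest reach from its median; it is the shift's spread that the margin measures: how near either level comes to the true value is another matter. On this step: -52.0 kcal/mol plus 3.1 kcal/mol gives -48.9 kcal/mol, against -48.5 kcal/mol at ωB97M-V/def2-TZVP; 0.4 kcal/mol apart, inside the margin.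

How often such an estimate holds was counted on some computed cases of the class; for further cases it may hold less often.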